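`CC[S@@:9](=[O:5])[S:6][CH2:1]c1ccccc1`

What sits on the reacting atoms? The sulfur S9 carries an ethyl group and a doubly bonded oxygen, O5, and it is joined to a second sulfur, S6. S6 is joined to C1, a carbon that bears a phenyl ring and the hydrogen H1.

What does the step do to them? It is drawn as `CC[S@@:9](=[O:5])[S:6][CH2:1]c1ccccc1>>CC[S:9][OH:5].c1ccc([CH:1]=[S:6])cc1`. The step drawn here, read from left to right, is a syn elimination of a thiosulfinate over five centres, giving a thiocarbonyl compound and a sulfenic acid. The H1-O5 bond forms, while the H1-C1 and S6-S9 bonds break. C1-S6 rises to a double bond, and S9-O5 drops to a single bond. At the transition state the reacting atoms form a ring of five atoms.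

How much should this cost? The forecaster reasoned that the S6-S9 bond was weak and would stretch cheaply. It pictured O5 as a competent internal base. It expected the phenyl ring on C1 to stabilise the emerging pi bond. It thought that pi bond weak, so the transition state should gain less from it. The forecaster reasoned that trading the H1-C1 and S6-S9 bonds for the H1-O5 bond and a weak pi bond would leave the products uphill. It expected conjugation of the new pi bond with the ring to pay back part of that cost.

How high is the barrier, then? Here the level is ωB97M-V/def2-TZVP//B3LYP-D3(BJ)/def2-SVP in the gas phase, energies are told in electronic energy and a barrier is measured from the reactant at its lowest located minimum, save where something else is named. The calculation finds a barrier of 26.6 kcal/mol above the reactant at its lowest located minimum, in electronic energy at ωB97M-V/def2-TZVP//B3LYP-D3(BJ)/def2-SVP in the gas phase. The blind forecast of 30.0 kcal/mol for the barrier in electronic energy above the reactant at its lowest located minimum at ωB97M-V/def2-TZVP//B3LYP-D3(BJ)/def2-SVP in the gas phase came out 3.4 kcal/mol too high.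

From where is that count made? The minimum at the reactant end of the path offers a starting point of its own. Counted from there, the step has a barrier of 26.1 kcal/mol above the minimum at the reactant end of the path, in electronic energy at ωB97M-V/def2-TZVP//B3LYP-D3(BJ)/def2-SVP in the gas phase.

What if the geometries stay and the level of theory changes? With the saddle point and the minima on both sides kept as optimised at B3LYP-D3(BJ)/def2-SVP, the barrier in electronic energy above the reactant at its lowest located minimum in the gas phase comes to 15.0 kcal/mol at B3LYP-D3(BJ)/def2-SVP, 19.8 kcal/mol at M06-2X/6-311+G(d,p), 20.6 kcal/mol at M06-2X/6-31G(d) and 26.6 kcal/mol at ωB97M-V/def2-TZVP. Set against the geometry's own level, going from B3LYP-D3(BJ)/def2-SVP to M06-2X/6-31G(d)//B3LYP-D3(BJ)/def2-SVP, in electronic energy in the gas phase, raises the barrier, counted from the reactant at its lowest located minimum, by 5.6 kcal/mol. Likewise, going from B3LYP-D3(BJ)/def2-SVP to M06-2X/6-311+G(d,p)//B3LYP-D3(BJ)/def2-SVP, in electronic energy in the gas phase, raises the barrier, counted from the reactant at its lowest located minimum, by 4.8 kcal/mol.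

Does a continuum medium move the barrier? The first pair of models concerns one solvent: going from the gas phase to a conductor-like polarizable continuum model of acetonitrile at B3LYP-D3(BJ)/def2-SVP, in electronic energy, moves the barrier, counted from the reactant at its lowest located minimum, by 0.2 kcal/mol: the two values count as about the same, and going from the gas phase to the SMD (solvation model based on density) continuum model of acetonitrile at B3LYP-D3(BJ)/def2-SVP, in electronic energy, moves the barrier, counted from the reactant at its lowest located minimum, by 0.4 kcal/mol: the two values count as about the same. The second pair concerns another: going from the gas phase to a conductor-like polarizable continuum model of toluene at B3LYP-D3(BJ)/def2-SVP, in electronic energy, moves the barrier, counted from the reactant at its lowest located minimum, by 0.2 kcal/mol: the two values count as about the same, and going from the gas phase to the SMD (solvation model based on density) continuum model of toluene at B3LYP-D3(BJ)/def2-SVP, in electronic energy, moves the barrier, counted from the reactant at its lowest located minimum, by 0.4 kcal/mol: the two values count as about the same.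

Where does the step lead? The path closes with a reaction energy of 15.2 kcal/mol between the minima at the two ends of the path, in electronic energy at ωB97M-V/def2-TZVP//B3LYP-D3(BJ)/def2-SVP in the gas phase. The geometry's own level reports a reaction energy of 4.0 kcal/mol between the minima at the two ends of the path, in electronic energy at B3LYP-D3(BJ)/def2-SVP in the gas phase. The separated molecules show a reaction energy of 19.0 kcal/mol between the separate, relaxed molecules of the two sides, in electronic energy at ωB97M-V/def2-TZVP//B3LYP-D3(BJ)/def2-SVP in the gas phase. The blind forecast of 12.0 kcal/mol for the reaction energy in electronic energy between the separate, relaxed molecules of the two sides at ωB97M-V/def2-TZVP//B3LYP-D3(BJ)/def2-SVP in the gas phase came out 7.0 kcal/mol too low.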